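`CO[C:7]1=[N:9][C@H:3](C2OCCO2)[CH2:2]1>>CO[C:7](/[N:9]=[CH:3]/C1OCCO1)=[CH2:2]`

`CO[C:7]1=[N:9][C@H:3](O[Si](C)(C)C)[CH2:2]1>>CO[C:7](/[N:9]=[CH:3]/O[Si](C)(C)C)=[CH2:2]`

As drawn, from left to right, either reaction is a four-electron ring opening of a 1-azetine.

The single change between the two structures is the group on C3. The 1,3-dioxolan-2-yl member carries there a saturated five-membered ring with two oxygen atoms, attached through the carbon that stands between those oxygens; the trimethylsiloxy member carries an oxygen atom that links C3 to a silicon bearing three methyl groups. Apart from that group, each reactant is a four-membered ring of three carbon atoms and one nitrogen atom, with a methoxy group on one ring carbon. The ring runs C7, N9, C3, C2 and back to C7; C7 bears the methoxy group and a double bond to N9. In both members C2-C3 breaks and the ring opens. C2-C7 rises to a double bond, N9-C3 rises to a double bond, and C7-N9 drops to a single bond. The varied group stands directly on C3, an atom of the bond that breaks, and its own bonds stay as drawn. Each product is an open chain of C2, C7, N9 and C3 with two double bonds, a methylene end at C2, the methoxy group on C7 and the varied group on the opposite end at C3.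

No structure is optimised anew for either level: the geometries are those of B3LYP-D3(BJ)/def2-SVP; both members' barriers are counted from the reactant at its lowest located minimum; two barriers that lie 1.0 kcal/mol or less apart count as too close to call; the kind of energy and the medium stay the same throughout: electronic energy, in the gas phase.

At B3LYP-D3(BJ)/def2-SVP, the 1,3-dioxolan-2-yl member has a barrier of 38.1 kcal/mol and the trimethylsiloxy member one of 23.2 kcal/mol: the trimethylsiloxy member has the lower barrier, by 14.9 kcal/mol.

At B3LYP-D3(BJ)/def2-TZVP one finds a barrier of 36.0 kcal/mol for the 1,3-dioxolan-2-yl member and of 23.0 kcal/mol for the trimethylsiloxy member: the trimethylsiloxy member has the lower barrier, by 13.0 kcal/mol.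

From B3LYP-D3(BJ)/def2-SVP to B3LYP-D3(BJ)/def2-TZVP the 1,3-dioxolan-2-yl member's barrier moves by -2.1 kcal/mol and the trimethylsiloxy member's by -0.2 kcal/mol; taken as the trimethylsiloxy member's barrier less the 1,3-dioxolan-2-yl member's, the gap is -14.9 kcal/mol at B3LYP-D3(BJ)/def2-SVP and -13.0 kcal/mol at B3LYP-D3(BJ)/def2-TZVP, a move of 1.9 kcal/mol.

For the 399 pairs counted in this class, which 336 reactions make up, by size, the median move is 1.3 kcal/mol for a barrier and 0.3 kcal/mol for a gap, and eight gaps of ten move by 1.0 kcal/mol or less; counted over the 266 pairs whose gap is called at B3LYP-D3(BJ)/def2-SVP: the same order at B3LYP-D3(BJ)/def2-TZVP in 243, the other order in none, too close to call in 23; this pair is one of those counted.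

Turning to a further pair of the class, the estimate of the gap at B3LYP-D3(BJ)/def2-TZVP is the gap at B3LYP-D3(BJ)/def2-SVP, to within 1.0 kcal/mol in eight cases of ten; the barriers themselves move at least twice as far: 1.3 kcal/mol in the median against 0.3 kcal/mol; how true either level is lies outside these numbers.

The gap of this pair moves by 1.9 kcal/mol, which lies beyond the 1.0 kcal/mol that covers eight cases of ten; the order of the two holds, with the trimethylsiloxy member the lower at B3LYP-D3(BJ)/def2-SVP as at B3LYP-D3(BJ)/def2-TZVP.

How often such an estimate holds was counted on some computed cases of the class; for further cases it may hold less often.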